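Question: for the addition of `[H]/N=[CH:8]\[O:7]C` to `C[C:4](C)=[CH:6]N` giving `[H]/N=C\C(N)C(C)(C)OC`, how high is the barrier, and what does the four-membered transition state look like?

The forecaster thought at once of a sigma bond adding across a double bond, and it reasoned that a four-centre exchange of this kind should have poor orbital overlap. A high barrier was therefore expected. The forecaster reasoned that the amino group should make the carbon bearing the two methyl groups the nucleophilic end of the enamine. To the forecaster, joining the amino-bearing carbon to the imidate carbon would run against that polarisation. The forecaster argued that some compensation should remain, since positive charge at the tertiary carbon would be stabilised by its two methyl groups. In the forecaster's view the amino group could give no direct help to that centre. The forecaster weighed the mismatch against this offset and expected a barrier in the lower part of the range it thought typical of four-centre additions. For the geometry, the forecaster pictured the new carbon-carbon bond as largely formed. It expected the methoxy oxygen to be still distant from the carbon that receives it. The forecaster reasoned that a good deal of carbon-oxygen breaking would be required, and it guessed a central transition state.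

The drawn structures fix what changes. C8-C6 forms, O7-C4 forms, C8-O7 breaks, and the C4-C6 double bond of the reactant drops to a single bond in the product. The four reacting atoms C4, C6, C8 and O7 make up the ring.

The energies are electronic energies at B3LYP-D3/TZVP in the gas phase, each side as the set optimised it, each molecule on its own: the energies and the saddle point come from the RGD1 data set, which assigned the saddle point to this reaction with a trained classifier and reports no path followed from it at a DFT level. Ours are the bond orders (Wiberg, IAO basis) and the IAO charges, at B3LYP-D3(BJ)/def2-SVP on the set's geometries.

The geometry comes before the energies. For the carbon-carbon contact the optimised saddle point has C8-C6 at 1.72 Å at the transition state. The forecast of 1.75 Å for C8-C6 is 0.03 Å longer than the calculated value and counts as a hit. The oxygen and its new partner come next, and the calculation finds O7-C4 at 1.97 Å. On this second distance: the forecast of 2.25 Å for O7-C4 is 0.28 Å longer than the calculated value. The bond that breaks appears as C8-O7 at 1.56 Å.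

The bond orders say how far each change has come. C8-C6 stands at 71% of its change in bond order, and O7-C4 stands at 37% of its change in bond order. For the breaking bond, C8-O7 stands at 35% of its change in bond order. The former double bond shows up as C4-C6 with a bond order of 1.12. On average the three forming and breaking bonds stand at 48% of their change in bond order. As to where the saddle point lies between the two sides, the blind forecast that the transition state would be central holds: the saddle point is central.

Now the energies. The balance between the two sides is a reaction energy that comes to -5.2 kcal/mol. The back reaction faces a 60.7 kcal/mol reverse barrier above the product. In the forward direction the computed result is a barrier above the separate reactants that comes to 55.5 kcal/mol. The blind forecast of 68.0 kcal/mol for the barrier lies 12.5 kcal/mol over the calculated value.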